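The forecaster could see the two drawn structures, the list of bonds that change, and the method that was going to be used. It could see no energy, no distance and no bond order. The reactant is `C[N:2]1[C:3](C)=[C:5](O)[C:1]1(C)N`, a ring of four atoms made up of C1, N2, C3 and C5. C1 carries a methyl group and an amino group, N2 carries a methyl group, C3 a methyl group and C5 a hydroxyl group. The product is `C/[N:2]=[C:3](C)\[C:5](O)=[C:1](/C)N`, an open chain of the same four atoms.

Set the two drawings side by side. C1-N2 breaks. C3-N2 rises to a double bond, C5-C3 drops to a single bond, and C5-C1 rises to a double bond. The reacting atoms at the saddle point are the four ring atoms themselves.

The forecaster reasoned that the small ring would give up energy on opening and that the open chain would gain from conjugation. It reasoned that the amino group on C1 should feed electrons to that carbon as its bond to the ring nitrogen weakens. The forecaster thought the hydroxyl group would add a further push of the same kind. It also reasoned that a ring bond to nitrogen should be weaker than one between two carbons. From these points the forecaster concluded that the barrier should be an easy one for a ring opening of this kind. It expected C1-N2 at the saddle point to be stretched beyond a single bond but not pulled apart. The forecaster judged that the transition state would be central.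

Now to what the calculation gives, geometry before energy. A word on definitions: bond orders are Wiberg bond orders in the IAO basis and charges are IAO charges, at B3LYP-D3(BJ)/def2-SVP on the data set's geometries. At the saddle point the calculation gives a C1-N2 distance of 2.26 Å at the transition state and a C1-N2 bond order of 0.38. On how far this bond has come: C1-N2 has made 62% of its change in bond order. The other three ring bonds show a C3-N2 bond order of 1.26, a C5-C3 bond order of 1.54 and a C5-C1 bond order of 1.14. For the two atoms of the breaking bond the calculation gives 0.16 e on C1 and -0.40 e on N2.

Next come the energies, and the convention for them: the level is B3LYP-D3/TZVP in the gas phase and the energies are given in electronic energy, unless something else is named; a barrier is counted from the reactant as the data set optimised it on its own. The RGD1 data set gives the energies, at B3LYP-D3/TZVP; ours, on the set's geometries, are the bond orders and charges, at B3LYP-D3(BJ)/def2-SVP; the set assigned the saddle point to this reaction with a trained classifier, and it reports no path followed from it at a DFT level. The data set lists this step in the opposite direction: the side told here as the reactant is the one that it lists as the product, and the barrier told here is counted from the data set's own energies of the saddle point and of that side. For the ring opening the calculation gives a 25.5 kcal/mol barrier in electronic energy at B3LYP-D3/TZVP in the gas phase (above the reactant as the data set optimised it on its own). Between the ring and the open chain it gives a -19.5 kcal/mol reaction energy in electronic energy at B3LYP-D3/TZVP in the gas phase (between the molecules of the two sides, each as the data set optimised it on its own). For closing the ring again it gives a reverse barrier of 45.0 kcal/mol in electronic energy at B3LYP-D3/TZVP in the gas phase (above the product as the data set optimised it on its own).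

That leaves the verdicts, one item after the other. On the height of the barrier: the blind forecast of 19.0 kcal/mol for the barrier in electronic energy at B3LYP-D3/TZVP in the gas phase (above the reactant as the data set optimised it on its own) came out 6.5 kcal/mol too low. On the breaking bond: the blind forecast of 2.05 Å for C1-N2 at the transition state came out 0.21 Å too short. On the place of the saddle point between the two sides: the blind forecast that the transition state would be central does not hold: the saddle point is late.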